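`C[C@H:5]1[CH2:1][C:7](C2CCC2)=[N:6]1`

Four bonds are at issue, C1-C5, C1-C7, N6-C5 and C7-N6, in the reaction `C[C@H:5]1[CH2:1][C:7](C2CCC2)=[N:6]1>>C/[CH:5]=[N:6]\[C:7](C1CCC1)=[CH2:1]`. The step drawn here, read from left to right, is a four-electron ring opening of a 1-azetine.

The reactant `C[C@H:5]1[CH2:1][C:7](C2CCC2)=[N:6]1` is built on a four-membered ring of three carbons and one nitrogen. In that ring C1 is bonded to C5 and C7, and N6 is bonded to C5 and C7. The ring holds one double bond as drawn, C7-N6. C1 is a methylene carbon and carries two hydrogens. C5 carries one hydrogen and a methyl group, and it is the one stereocentre of the reactant as drawn. C7 carries a cyclobutyl group, whose own four-membered ring lies outside the reacting atoms. N6 carries no substituent beyond its two ring neighbours.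

One bond breaks: C1-C5, the ring bond between the methylene carbon and the carbon that bears the methyl group. No new connection appears between atoms that are unbonded in the reactant, and the other three changes are changes of bond order between atoms that stay joined. N6-C5 rises to a double bond, C1-C7 rises to a double bond, and C7-N6 drops to a single bond. The methyl group and the cyclobutyl group stay on their carbons, and neither of them has a bond among the four at issue.

The product `[CH2:1]=[C:7](/[N:6]=[CH:5]\C)C1CCC1` is an open chain in which the two new double bonds stand on either side of N6-C7. C1 is now a terminal methylene end, and the stereocentre at C5 is gone. The drawn structures give the connections at the two ends of the step, and the sequence of the bond changes lies outside what they show.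

Counted from the reactant at its lowest located minimum; in this class one molecule passes through the saddle point; all at B3LYP-D3(BJ)/def2-SVP, geometries and harmonic frequencies too, as an ideal gas at 298.15 K and 1 atm. The Gibbs free energy of activation is the electronic barrier plus the changes in zero-point energy and thermal enthalpy, plus the entropy term, which is minus the temperature times the change in entropy. 38.4 kcal/mol in electronic energy, 36.5 kcal/mol in free energy: a correction of -1.9 kcal/mol. By itself the entropy term is -0.1 kcal/mol: on one molecule's way to the saddle point, translation and nearly all rotation stay as they were. Over 329 counted reactions of the class: a median of -1.6 kcal/mol, -2.4 kcal/mol to -1.1 kcal/mol for four in five; here it lies inside that range. For a further reaction of the class: its electronic barrier less 1.6 kcal/mol, margin 0.8 kcal/mol: enough in at least four of five counted reactions. Here: 36.8 kcal/mol with the median correction, 36.5 kcal/mol by the calculation: 0.3 kcal/mol apart, inside the margin.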